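The drawn reaction, `CC(C)/[CH:7]=[S+:8]/[O-:2].C[C:3]#[C:5]C(F)(F)F>>CC(C)[C@@H:7]1[S:8][O:2][C:3](C)=[C:5]1C(F)(F)F`, places an isopropyl group and a hydrogen on C7, which is doubly bonded to S8. S8 carries a formal positive charge, and O2, bonded to S8, carries a formal negative charge. On the other partner, a methyl group sits on C3 and a trifluoromethyl group on C5, and these two carbons share a triple bond. As drawn, from left to right, this step is a 1,3-dipolar cycloaddition of a sulfine (a thiocarbonyl oxide) to an alkyne.

The two ends of the alkyne are therefore different, and the drawing says which end meets which atom. C7 is joined to C5, the carbon with the trifluoromethyl group, and O2 is joined to C3, the carbon with the methyl group. Two new bonds appear in this way, C7-C5 and O2-C3. The product holds a ring of five atoms: C7, S8, O2, C3 and C5. C7-S8 drops to a single bond. C5-C3 is drawn as a double bond in the product, and S8-O2 is drawn as a single bond on both sides. The formal charges on S8 and O2 are lost, and C7 is a stereocentre in the product, where it carries the hydrogen, the isopropyl group, S8 and C5.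

Two conventions apply to everything that comes next. Barriers are counted from the complex of the two partners; unless something else is named they are given in electronic energy, in the gas phase, at B3LYP-D3(BJ)/def2-SVP. Likewise, by bond order is meant the Wiberg bond order in the IAO basis.

Where does the transition state lie? The transition state comes at 40% of the stretch of the path in which the bonds change. Judged by how far the bond changes have come, the transition state is early. The bonds to look at there are C7-C5 and O2-C3: at 40% of the stretch of the path in which the bonds change the electronic energy at B3LYP-D3(BJ)/def2-SVP in the gas phase is 15.7 kcal/mol above the complex of the two partners, with C7-C5 at 2.29 Å (bond order 0.30), O2-C3 at 2.12 Å (0.30).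

How high is the climb to that structure? The calculation has a barrier of 15.7 kcal/mol in electronic energy above the complex of the two partners at B3LYP-D3(BJ)/def2-SVP in the gas phase, and a second evaluation of the energy gives a barrier of 22.8 kcal/mol in electronic energy above the complex of the two partners at ωB97M-V/def2-TZVP//B3LYP-D3(BJ)/def2-SVP in the gas phase.

Do C7-C5 and O2-C3 change together, or one after the other? At the transition state, C7-C5 and O2-C3 are about equally far along, and along the path the bonds change in one stage.

Past the transition state, the same two bonds, C7-C5 and O2-C3, are the ones to read: at 76% of the stretch of the path in which the bonds change the electronic energy at B3LYP-D3(BJ)/def2-SVP in the gas phase is 10.8 kcal/mol below the complex of the two partners, with C7-C5 at 1.89 Å (bond order 0.81), O2-C3 at 1.64 Å (0.84).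

The point at 76% of that stretch is not the path's end: its energy stands 51.3 kcal/mol above the minimum at the product end of the path. Between the minima the calculation finds a reaction energy of -62.1 kcal/mol in electronic energy between the minima at the two ends of the path at B3LYP-D3(BJ)/def2-SVP in the gas phase. The def2-SVP basis is too small for the bonds of oxidised sulfur. This step's reaction energy is better taken from ωB97M-V/def2-TZVP, which on the same geometries gives -53.0 kcal/mol.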